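Five atoms make up the ring in which the bonds change, and this is the step that holds it: `CS(=O)(=O)[N:5]=[N+:1]=[N-:3].C1CC[C:4](=[CH2:2])C1>>CS(=O)(=O)[N:5]1[N:1]=[N:3][CH2:2][C:4]12CCCC2`. Going round, the ring runs N5, N1, N3, C2, C4 and closes back onto N5. As drawn, from left to right, this step is a 1,3-dipolar cycloaddition of an azide to an alkene. Reading the drawing: N5 carries the methanesulfonyl group, N1 is the central nitrogen of the azide with the formal positive charge, and N3 is the terminal nitrogen with the formal negative charge. C2 is the methylene end of the double bond, and C4 is the carbon in the cyclopentane ring. Two bonds form: N5-C4 and N3-C2. C4-C2 drops to a single bond, and N5-N1 drops to a single bond. The product has a five-membered ring of three nitrogens and two carbons, C4 is shared with the carbocycle, and the formal charges are gone.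

Keep this straight for later: one saddle point, several numbers. How high is it? Which kind of energy is being quoted, and from which zero is it counted?

Unless something else is named, an energy here is an electronic energy at ωB97M-V/def2-TZVP on geometries from B3LYP-D3(BJ)/def2-SVP in the gas phase and a barrier is counted from the separated molecules. On that convention, the step has a barrier that comes to 17.1 kcal/mol above the separated molecules, in electronic energy at ωB97M-V/def2-TZVP//B3LYP-D3(BJ)/def2-SVP in the gas phase.

Now go through the kinds of energy, one at a time. Zero-point energy is the vibrational energy that a molecule keeps even in its lowest state, and a bare electronic energy leaves it out. With that term in, the step has a barrier that comes to 18.3 kcal/mol above the separated molecules, in electronic energy with zero-point energy at ωB97M-V/def2-TZVP//B3LYP-D3(BJ)/def2-SVP in the gas phase. Enthalpy is the next kind, and here the step shows a barrier that comes to 17.7 kcal/mol above the separated molecules, in enthalpy at ωB97M-V/def2-TZVP//B3LYP-D3(BJ)/def2-SVP in the gas phase. Free energy comes after that, with a barrier that comes to 31.0 kcal/mol above the separated molecules, in free energy (harmonic, 1 atm) at ωB97M-V/def2-TZVP//B3LYP-D3(BJ)/def2-SVP in the gas phase. The low modes get their own treatment in the next figure, a barrier that comes to 31.6 kcal/mol above the separated molecules, in free energy (low modes after Grimme, 1 atm) at ωB97M-V/def2-TZVP//B3LYP-D3(BJ)/def2-SVP in the gas phase. The standard state is the last switch, and it brings a barrier that comes to 29.1 kcal/mol above the separated molecules, in free energy (harmonic, 1 M) at ωB97M-V/def2-TZVP//B3LYP-D3(BJ)/def2-SVP in the gas phase. The same switch with the low-mode treatment brings a barrier that comes to 29.7 kcal/mol above the separated molecules, in free energy (low modes after Grimme, 1 M) at ωB97M-V/def2-TZVP//B3LYP-D3(BJ)/def2-SVP in the gas phase.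

All of these count from the separated molecules. The two partners also form a complex, and that gives a second zero. How far apart do the two zeros lie? Counted from the complex of the two partners the barrier in electronic energy at B3LYP-D3(BJ)/def2-SVP in the gas phase is 9.0 kcal/mol higher than counted from the separated molecules. One caution: in a basis of this size each partner borrows the other's basis functions once the two are close, which lowers the complex and the transition state by a few kcal/mol against the separated molecules (basis-set superposition).

Now take the same saddle point from that second zero. The step shows a barrier that comes to 22.3 kcal/mol above the complex of the two partners, in electronic energy at ωB97M-V/def2-TZVP//B3LYP-D3(BJ)/def2-SVP in the gas phase. Its free-energy counterpart is a barrier that comes to 25.2 kcal/mol above the complex of the two partners, in free energy (harmonic, 1 M) at ωB97M-V/def2-TZVP//B3LYP-D3(BJ)/def2-SVP in the gas phase.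

Where does the step lead? The step shows a reaction energy of -21.5 kcal/mol between the minima at the two ends of the path, in electronic energy at B3LYP-D3(BJ)/def2-SVP in the gas phase. It also shows a reaction energy of -26.2 kcal/mol between the minima at the two ends of the path, in electronic energy at ωB97M-V/def2-TZVP//B3LYP-D3(BJ)/def2-SVP in the gas phase.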